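The bonds that form and break belong to the step below, in which a thiophene carbon meets rhodium.

`[Rh+2:1]<-1<-2<-3<-4(<-[cH]5[cH]4[cH-]3[cH]2[cH]51)(<-[n:6]1c(SCC#C)nc(NNC(N)=S)c(C#N)c1-c1scc[cH:5]1)[O:2]C(C(C)(C)C)=[O:3]>>[Rh+2:1]<-1<-2<-3<-4<-5(<-[O:2]=C([OH:3])C(C)(C)C)(<-[cH]6[cH]2[cH]5[cH]3[cH-]64)[c:5]2ccsc2-c2c(c(nc(SCC#C)[n:6]21)NNC(=S)N)C#N`

As drawn, Rh1-C5 and H5-O3 form, and C5-H5 breaks. The change drawn is a metalation of an aromatic carbon by rhodium, with the proton passed to a bound carboxylate. At the start Rh1 holds cyclopentadienyl and pivalate. Energies and structures were taken from OrbMol v2, which is a neural network potential. The pivalate sits on Rh1 through O2, with O3 open toward H5. A pyrimidine also sits on Rh1 through N6; one ring carbon beside N6 bears a thiophene, whose neighbouring carbon C5 holds H5, and the other bears a propargylsulfanyl group. The same pyrimidine carries a cyano group and a thiosemicarbazide chain. The drawing omits it, but at the start C5 is in contact with Rh1. The end holds a five-membered ring of Rh1, N6, two carbons and C5, with pivalic acid on Rh1 through O2 and the former H5 on O3. The whole is a singly charged cation, treated without a counterion.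

The forecast was made with a note on the starting form, the drawing and the kind of step in hand, and with no number. The forecaster took the rhodium as a fairly electrophilic, little crowded cationic centre under its small unsubstituted ring, with the basic free oxygen O3 well placed to reach H5 in a six-membered concerted arrangement while N6 held the thiophene beside the metal. It judged C5-H5 a thiophene bond, more acidic than a benzene one, with the electron-poor, cyano-bearing pyrimidine and the cationic charge both pointing toward a low barrier. Against this it set the cost at the saddle point of twisting the sulfanyl-flanked, bulky pyrimidine toward coplanarity with the thiophene, and it reasoned that the early contact at C5 had paid part of the approach while also making the reference a deep minimum, which led it to a moderate barrier. For the product it weighed a good carboxylate-metal bond against a strong metal-aryl bond plus a neutral acid held through its carbonyl O2, a trade it took as close to thermoneutral in the gas phase and here slightly uphill from the strain of the planarised chelate. It pictured a concerted saddle with the hydrogen roughly midway but still nearer carbon, and with Rh1-C5 almost formed.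

The path runs through a single saddle point joining the two minima. Rh1-C5 goes from 2.51 Å at the outset to 2.21 Å at the top and to 2.02 Å at the finish. For Rh1-C5 at the saddle the forecast was 2.23 Å, 0.02 Å too long. C5-H5 is 1.08 Å at the outset and 1.25 Å at the top. The guess of 1.34 Å for C5-H5 at the transition state turned out 0.09 Å too long. H5-O3 is 1.41 Å at the top and 0.98 Å at the finish. Rh1-O2 goes from 2.02 Å at the outset to 2.05 Å at the top and to 2.13 Å at the finish. At the top the angle C5-H5-O3 comes to 166°, and the angle O2-Rh1-C5 is 100° at the top.

The energy account rests on a correction. OrbMol v2 approximates ωB97M-V/def2-TZVPD; a small network taught at this level on like steps corrected the electronic energies. Zero-point energy is missing from the electronic energies, while a hydrogen moves in this step. Barriers start from the first minimum, in gas-phase electronic energy. The step begins with a climb of 6.3 kcal/mol to the saddle point. The barrier belongs to a single starting conformer. The barrier starts from the form with a free carboxylate arm, not from the chelate. The guess of 13.5 kcal/mol for the barrier lay 7.2 kcal/mol too high. The second minimum sits 17.0 kcal/mol below the first. The profile closes with a return barrier of 23.3 kcal/mol. The guess of 2.5 kcal/mol for the end minus the start proved 19.5 kcal/mol too high.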